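Start with the diene, `[CH2:4]=[CH:3][C:9](=[CH2:1])OC`. A methoxy group sits on C9, and C9 also carries the methylene end C1. The vinyl arm runs from C9 through C3 to the other methylene end, C4. The partner, `C[C:6](=[S:2])c1ccccc1`, is a thiocarbonyl compound: C6 holds a methyl group and a phenyl ring and is double-bonded to S2.

The step as drawn is `CO[C:9]([CH:3]=[CH2:4])=[CH2:1].C[C:6](c1ccccc1)=[S:2]>>CO[C:9]1=[CH:3][CH2:4][S:2][C@@:6](C)(c2ccccc2)[CH2:1]1`. Two bonds form: the new bond C1-C6, which joins the end next to the methoxy-bearing carbon to the carbon of the partner, and the new bond C4-S2, which joins the far end to sulfur. The product is a six-membered ring, and C6 in it carries four different groups: methyl, phenyl, S2 and C1. Drawn this way, C9-C3 rises to a double bond, and the old double bonds C1-C9, C3-C4 and C6-S2 are each written as single bonds in the ring.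

As drawn, from left to right, this step is a hetero-Diels-Alder reaction of a diene with a thiocarbonyl compound.

The saddle point and the minima on both sides were optimised at B3LYP-D3(BJ)/def2-SVP, and every other level here is a single point on those geometries. At the transition state the reacting atoms form a ring of six atoms, and the shape is exo, with phenyl as the reference group. How high is the barrier to this ring closure? How far does that number differ from one level to another? And where does the product stand against the starting pair?

The setting, unless another is named: electronic energy, B3LYP-D3(BJ)/def2-SVP, the gas phase, with a barrier measured from the separated molecules.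

Take the shifts one level at a time. In the calculation, set against B3LYP-D3(BJ)/def2-SVP, B3LYP/6-31G(d)//B3LYP-D3(BJ)/def2-SVP raises the barrier, counted from the separated molecules, by 11.9 kcal/mol; both barriers are in electronic energy in the gas phase. The level B3LYP/def2-SVP is the geometry's own level with the dispersion term taken away, and here at B3LYP-D3(BJ)/def2-SVP, in electronic energy, the D3(BJ) dispersion term lowers the barrier, counted from the separated molecules, by 12.2 kcal/mol.

The next two single points share one name and differ in basis set. Set against B3LYP-D3(BJ)/def2-SVP, M06-2X/6-311+G(d,p)//B3LYP-D3(BJ)/def2-SVP raises the barrier, counted from the separated molecules, by 4.3 kcal/mol; both barriers are in electronic energy in the gas phase. Set against B3LYP-D3(BJ)/def2-SVP, M06-2X/6-31G(d)//B3LYP-D3(BJ)/def2-SVP raises the barrier, counted from the separated molecules, by 3.2 kcal/mol; both barriers are in electronic energy in the gas phase.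

One single point remains. Set against B3LYP-D3(BJ)/def2-SVP, ωB97M-V/def2-TZVP//B3LYP-D3(BJ)/def2-SVP raises the barrier, counted from the separated molecules, by 6.5 kcal/mol; both barriers are in electronic energy in the gas phase.

And the barriers themselves, level by level? Here the barrier in electronic energy above the separated molecules in the gas phase, always with the saddle point and the minima on both sides as optimised at B3LYP-D3(BJ)/def2-SVP, comes to 7.3 kcal/mol at B3LYP-D3(BJ)/def2-SVP, 19.2 kcal/mol at B3LYP/6-31G(d), 19.5 kcal/mol at B3LYP/def2-SVP, 11.6 kcal/mol at M06-2X/6-311+G(d,p), 10.5 kcal/mol at M06-2X/6-31G(d) and 13.8 kcal/mol at ωB97M-V/def2-TZVP.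

Now the two ends of the path, with the ring against the starting pair. The calculation arrives at a reaction energy that comes to -35.4 kcal/mol between the separate, relaxed molecules of the two sides, in electronic energy at B3LYP-D3(BJ)/def2-SVP in the gas phase. The first single point has a reaction energy that comes to -23.2 kcal/mol between the separate, relaxed molecules of the two sides, in electronic energy at B3LYP/6-31G(d)//B3LYP-D3(BJ)/def2-SVP in the gas phase. The second single point shows a reaction energy that comes to -23.8 kcal/mol between the separate, relaxed molecules of the two sides, in electronic energy at B3LYP/def2-SVP//B3LYP-D3(BJ)/def2-SVP in the gas phase. The next single point carries a reaction energy that comes to -38.2 kcal/mol between the separate, relaxed molecules of the two sides, in electronic energy at M06-2X/6-311+G(d,p)//B3LYP-D3(BJ)/def2-SVP in the gas phase. Its partner with the other basis set comes with a reaction energy that comes to -40.6 kcal/mol between the separate, relaxed molecules of the two sides, in electronic energy at M06-2X/6-31G(d)//B3LYP-D3(BJ)/def2-SVP in the gas phase. The closing single point has a reaction energy that comes to -39.2 kcal/mol between the separate, relaxed molecules of the two sides, in electronic energy at ωB97M-V/def2-TZVP//B3LYP-D3(BJ)/def2-SVP in the gas phase.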